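`CC/[CH:6]=[CH:2]/[C+](F)[CH:9]=[CH2:8]`

An ethyl group on C6, only hydrogens on C8, and fluorine on the cationic carbon between C2 and C9: that is what stands out in `CC/[CH:6]=[CH:2]/[C+](F)[CH:9]=[CH2:8]>>CC[C@H:6]1[CH2:8][CH+:9]C(F)=[CH:2]1`. As drawn, from left to right, this step is a 4 pi electrocyclic ring closure of a pentadienyl cation.

The reactant is one open chain of five carbons, running C8, C9, the fluorine carbon, C2, C6, with the ethyl group as a branch at the C6 end. C8 is a methylene end with two hydrogens, while C9, C2 and C6 carry one hydrogen each. The fluorine carbon has no hydrogen and holds the formal positive charge. Two carbon-carbon double bonds flank that centre, C8-C9 on one side and C2-C6 on the other. The C2-C6 double bond is drawn with a fixed geometry, the ethyl group trans to the cationic carbon. The two chain ends are C6 and C8, and the one new bond joins them: C8-C6 forms. C8-C9 drops to a single bond, and C2-C6 drops to a single bond. The fluorine stays on its carbon.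

The product is a five-membered carbocycle. C6 is now a ring carbon bearing the ethyl group and a hydrogen, drawn as a defined stereocentre, and C8 is a ring methylene joining C6 to C9. The formal positive charge is drawn on C9, and the one double bond of the ring runs from C2 to the fluorine carbon.

The geometries come from B3LYP-D3(BJ)/def2-SVP; the barriers, electronic energies in the gas phase, count from the reactant at its lowest located minimum. 24.3 kcal/mol at B3LYP/def2-SVP, 22.3 kcal/mol at B3LYP-D3(BJ)/def2-SVP: this step's barrier moves by -2.0 kcal/mol between the two. Over 87 steps of the class, computed alike, that change has a median of -1.2 kcal/mol; its middle eight tenths run from -2.3 kcal/mol to -0.2 kcal/mol: this step lies inside that span. Add the class's median to a barrier at B3LYP/def2-SVP: in eight of ten or more of these steps the sum lay within 1.1 kcal/mol of the barrier at B3LYP-D3(BJ)/def2-SVP; on a next step of the class allow for as much. For this step the sum is 23.1 kcal/mol and the barrier at B3LYP-D3(BJ)/def2-SVP 22.3 kcal/mol: 0.8 kcal/mol apart, within the allowance; with nothing added the two barriers lie 2.0 kcal/mol apart; this step is itself among the 87 steps counted.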